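Notes to self on this step, as drawn: `Brc1ccc(/[CH:3]=[CH:1]\[CH2:5][O:4][C:7]#[N:6])cc1>>Brc1ccc([C@@H:3]([N:6]=[C:7]=[O:4])[CH:1]=[CH2:5])cc1`.

The forecaster thought first of the driving force. It reasoned that an isocyanate should be much more stable than the isomeric cyanate, and it expected a strongly exothermic step.

The step drawn here, read from left to right, is a [3,3]-sigmatropic rearrangement of an allylic cyanate or thiocyanate to an isocyanate or isothiocyanate.

Reading the left side of the drawing: the cyano group, C7 and N6, hangs on O4. O4 is bonded to C5, C5 to C1, and C1 is double-bonded to C3, which carries the bromophenyl group. On the right side, N6 sits on C3 and C7 holds both N6 and O4 in the cumulated isocyanate. C3 now bears a hydrogen, the bromophenyl group, N6 and C1, four different groups, so the product has a stereocentre that the reactant lacks. N6-C3 forms and O4-C5 breaks. C1-C3 drops to a single bond, while C5-C1 rises to a double bond. C7-O4 rises to a double bond too, and N6-C7 drops from a triple to a double bond. At the transition state the reacting atoms form a ring of six atoms.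

Back to the forecaster. From the driving force the forecaster inferred an early, reactant-like transition state. It expected the breaking O4-C5 to be stretched only moderately and the forming N6-C3 to stay long. The forecaster reasoned that the bromophenyl group should stabilize partial positive charge building at C3 as the carbon-oxygen bond loosens. That effect should ease the barrier, and it should keep the forming bond long. The forecaster judged the step an easy one and expected a barrier to match.

Now the calculation. The level is B3LYP-D3(BJ)/def2-SVP in the gas phase, the energies are given in electronic energy and a barrier is counted from the reactant at its lowest located minimum, unless something else is named.

First question: how high is the climb? In the calculation it comes out as a barrier of 14.5 kcal/mol at B3LYP-D3(BJ)/def2-SVP in the gas phase, in electronic energy, above the reactant at its lowest located minimum. The blind forecast of 23.0 kcal/mol for the barrier in electronic energy above the reactant at its lowest located minimum at B3LYP-D3(BJ)/def2-SVP in the gas phase lies 8.5 kcal/mol over the calculated value. Between the two ends of the step stands a -27.6 kcal/mol reaction energy at B3LYP-D3(BJ)/def2-SVP in the gas phase, in electronic energy, between the reactant and the product, each at its lowest located minimum.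

Next the lengths, one bond at a time. The carbon-oxygen bond starts from O4-C5 at 1.48 Å at the reactant end of the path and stands at O4-C5 at 2.05 Å at the transition state. The forecast of 1.98 Å for O4-C5 is 0.07 Å shorter than the calculated value and counts as a hit. The nitrogen-carbon bond ends as N6-C3 at 1.45 Å at the product end of the path, and the optimised saddle point has N6-C3 at 2.56 Å at the transition state. The forecast of 2.35 Å for N6-C3 is 0.21 Å shorter than the calculated value.

Then the electronic side of the saddle point. The bond orders are of Wiberg's kind, in the IAO basis and the charges are IAO charges. The two bonds that form and break show N6-C3 with a bond order of 0.14 at the transition state and O4-C5 with a bond order of 0.33. In the cyano part the same structure has N6-C7 with a bond order of 2.40 and C7-O4 with a bond order of 1.51. On the allyl side come C5-C1 with a bond order of 1.42 and C1-C3 with a bond order of 1.50.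

Next the charges on N6 and O4. The reactant end has N6 with a charge of -0.32 e at the reactant end of the path and O4 with a charge of -0.29 e. The saddle point has N6 with a charge of -0.43 e at the transition state and O4 with a charge of -0.39 e.

The saddle point carries a single imaginary frequency of 253i cm-1. Of the stretching of the two forming and breaking bonds in the imaginary mode, O4-C5 makes up 67%.

How far along is each bond? N6-C3 stands at 14% of its change in bond order at the transition state, while O4-C5 stands at 61% of its change in bond order. The two forming and breaking bonds have made 37% of their change in bond order on average. At the transition state, O4-C5 is further along than N6-C3. The path runs in one stage. On the position of the saddle point along the path, the blind forecast that the transition state would be early holds: the transition state is early.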